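What would a forecaster think on seeing these structures, `N(CCN1CCCC1)(C(=O)N[c:2]1[cH:8][c:9](c(cc1)F)C(F)(F)F)[C@@H]1CC[C@]2(c3ncc(CN)s3)C[C@@H]2C1.[CH3:4]>>C1CCN(C1)CCN([C@H]1C[C@@H]2[C@@](c3sc(cn3)CN)(C2)CC1)C(=O)N[C:2]1=CC=C(F)[C:9](C(F)(F)F)[C@@H:8]1[CH3:4]`? The forecaster reasoned that the ring would give up its aromatic stabilisation on taking the methyl radical at C8. The change drawn is an attack of a small carbon radical at a carbon of a six-membered aromatic ring. The step should therefore have an electronic barrier.

You can read one thing straight off the drawing: C8 is bonded to C2 and to C9, C2 carries the urea nitrogen, and C9 carries the trifluoromethyl group. The forecaster reasoned that the unpaired electron in the adduct would be shared over C2, C9 and the ring carbon para to C8. It expected the nitrogen lone pair to stabilise spin at C2 and the trifluoromethyl group to stabilise spin at C9, though the latter is probably mistaken, as trifluoromethyl is an inductive acceptor that usually gives an adjacent radical little or no stabilisation. It thought the same group would make the ring more electron-poor and suit a mildly nucleophilic methyl radical. On its reasoning, those effects should lower the barrier somewhat. The forecaster judged the penalty from the flanking groups small because the methyl radical would approach from above the ring plane.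

And what would joining two molecules cost? The forecaster reasoned that making one species from two should cost translational and rotational entropy. That cost would stand on top of the electronic barrier.

How long would the forming bond be at the saddle point? The forecaster expected an early transition state for a step that should release energy. It expected a long C8-C4 bond there.

Now the calculation, and note that barriers count from the separate molecules, as gas-phase free energy (Grimme's treatment of low modes, 1 atm and 298 K). The energies and structures are those of OrbMol v2, a neural network potential.

How high is the step? You get a 16.9 kcal/mol barrier; the blind guess of 15.0 kcal/mol for the barrier ended up 1.9 kcal/mol too low. And the two sides of the equation? Here the computation shows a reaction energy that comes to -6.7 kcal/mol between the separate, relaxed molecules of the two sides. A single initial conformer lies behind the barrier.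

Look next at the ring around C8, where you find C9-C8 of length 1.38 Å at the path's reactant end and C2-C8 measuring 1.39 Å at the reactant end. Next come C9-C8 measuring 1.41 Å at the transition state and C2-C8 measuring 1.42 Å at the saddle. The third picture has C9-C8 of length 1.50 Å at the path's end and C2-C8 measuring 1.51 Å at the product end.

What about the new bond? The computation returns a C8-C4 separation of 1.55 Å at the product end of the path. And the length you have been waiting for? The computed structure has a C8-C4 separation of 2.21 Å at the saddle point; the guess of 2.30 Å for C8-C4 lay 0.09 Å too long. The potential was fitted to ωB97M-V with def2-TZVPD. To match DFT on similar steps, the energy of the separated reactants was raised by four tenths of a kcal/mol.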